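`[CH2:2]=[S+:7][O-:9].COC(=O)[CH:1]=[CH2:4]>>COC(=O)[C@H:1]1[O:9][S:7][CH2:2][CH2:4]1`

`[CH2:2]=[S+:7][O-:9].CO[CH:1]=[CH2:4]>>CO[C@@H:1]1[O:9][S:7][CH2:2][CH2:4]1`

One class holds both reactions shown: taken from left to right as drawn, either one is a 1,3-dipolar cycloaddition of a sulfine (a thiocarbonyl oxide) to an alkene.

The methoxycarbonyl member and the methoxy member both start from the same sulfine: its methylene carbon C2 is double-bonded to S7, and S7 carries O9, with the formal positive charge on S7 and the negative one on O9. The partner in each case is an alkene with the double bond C4-C1, where C4 is the unsubstituted end. The right-hand side of each reaction is one neutral molecule, a five-membered ring running C1, O9, S7, C2, C4. Two bonds are new there: C2-C4 and O9-C1. C2-S7 drops to a single bond; C4-C1 drops to a single bond too. The one group changed sits directly on C1, an atom whose bonds change: a methoxycarbonyl group in the methoxycarbonyl member, a methoxy group in the methoxy member. On the left-hand side C1 is an alkene carbon; on the right-hand side it is a ring carbon joined to O9, with the group still on it.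

Both reaction energies are defined alike: the difference between the separate, relaxed molecules of the two sides, with the left-hand side subtracted; two reaction energies within 1.0 kcal/mol of each other are too close to call; otherwise the more negative one is named as the lower; what is compared throughout is the electronic reaction energy in the gas phase; the structures of reactants and products were optimised once, at B3LYP-D3(BJ)/def2-SVP, and both levels use them.

At M06-2X/def2-TZVP, -36.0 kcal/mol is computed as the reaction energy of the methoxycarbonyl member, -42.4 kcal/mol as that of the methoxy member; the methoxy member's reaction energy is the lower of the two, by 6.4 kcal/mol.

Taken at ωB97M-V/def2-TZVP, the reaction energy is -34.5 kcal/mol in the methoxycarbonyl member's case and -41.0 kcal/mol in the methoxy member's, so that the methoxy member lies 6.5 kcal/mol lower.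

Run the methoxy member's reaction forwards and the methoxycarbonyl member's backwards, on paper: the energy of that exchange is the methoxy member's reaction energy less the methoxycarbonyl member's.

From M06-2X/def2-TZVP to ωB97M-V/def2-TZVP, +1.5 kcal/mol is the shift of the methoxycarbonyl member's reaction energy and +1.4 kcal/mol that of the methoxy member's; with its sign, the difference is -6.4 kcal/mol before and -6.5 kcal/mol after the change, 0.1 kcal/mol apart.

In this class, where 495 pairs of 378 reactions are counted, by size, reaction energies shift by 0.6 kcal/mol in the median and differences change by 0.3 kcal/mol; eight in ten differences change by no more than 0.8 kcal/mol; a lower member is named at M06-2X/def2-TZVP in 368 pairs; at ωB97M-V/def2-TZVP that member stays lower in 346, gives way in none, and the call is too close in 22; this pair is one of the pairs counted for the class.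

Looking ahead to the next pair of this class, take the difference at ωB97M-V/def2-TZVP to be its value at M06-2X/def2-TZVP: within 0.8 kcal/mol of that value eight times out of ten; of the 368 ranked pairs the ranking survives in 346; for a single reaction energy the median shift is 0.6 kcal/mol: at least twice a difference's 0.3 kcal/mol; agreement between the two settings is counted; the accuracy of either level is a separate matter.

Carried over unchanged, this pair's difference would be off by 0.1 kcal/mol, within the 0.8 kcal/mol allowed; at M06-2X/def2-TZVP as at ωB97M-V/def2-TZVP, the lower reaction energy belongs to the methoxy member.

How often such an estimate holds was counted on some computed cases of the class; for further cases it may hold less often.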